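Start with me at the reactant end of the path, with the two molecules as drawn: `CC(C)(C)OC(=O)[CH:9]=[N+:3]=[N-:1].FC(F)C[C:8]#[CH:4]>>CC(C)(C)OC(=O)[C@H:9]1[N:3]=[N:1][CH:4]=[C:8]1CC(F)F`. The step drawn here, read from left to right, is a 1,3-dipolar cycloaddition of a diazo compound to an alkyne.

Take the diazo partner, `CC(C)(C)OC(=O)[CH:9]=[N+:3]=[N-:1]`. C9 carries one hydrogen and the tert-butyl ester group. As drawn, C9-N3 is a double bond, N3 bears the formal plus charge and the terminal N1 the formal minus charge. Now the alkyne, `FC(F)C[C:8]#[CH:4]`: C4 is the terminal carbon with its hydrogen, C8 carries a two-carbon chain that ends in two fluorine atoms, and C8-C4 is the triple bond. Set these beside the product, `CC(C)(C)OC(=O)[C@H:9]1[N:3]=[N:1][CH:4]=[C:8]1CC(F)F`.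

Read the labels and you can see what has to happen. Two bonds form, C9-C8 and N1-C4. That closes a five-membered ring of C9, N3, N1, C4 and C8. In the ring C9-N3 drops to a single bond, and C8-C4 becomes a double bond. Mind the pairing: C9 goes to the carbon with the chain, N1 to the carbon with the hydrogen. The product carries no formal charges.

Now we follow the path. What follows is electronic energy at B3LYP-D3(BJ)/def2-SVP in the gas phase, with each barrier counted from the complex of the two partners, wherever nothing else is named. Bond orders are Wiberg bond orders in the IAO basis. Where do C9 and C8, and N1 and C4, stand at the start of the stretch in which the bonds change? The point at 3% of the stretch of the path in which the bonds change has an electronic energy at B3LYP-D3(BJ)/def2-SVP in the gas phase of 12.7 kcal/mol above the complex of the two partners, with 2.59 Å for C9-C8 (bond order 0.06), 2.51 Å for N1-C4 (0.07).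

How high is the climb? The calculation gives a barrier of 22.1 kcal/mol above the complex of the two partners, in electronic energy at B3LYP-D3(BJ)/def2-SVP in the gas phase. Beside it stands a barrier of 24.5 kcal/mol above the complex of the two partners, in electronic energy at ωB97M-V/def2-TZVP//B3LYP-D3(BJ)/def2-SVP in the gas phase. The optimised structure of the transition state has the reacting atoms in a ring of five atoms, and it is s-trans: the carbonyl group on C9 has its oxygen on the side of its bond to C9 away from the double bond C9-N3.

And where does the transition state lie along the way? 35% of the stretch of the path in which the bonds change lies before the transition state. The two forming bonds have made 29% of their change in bond order at the transition state, on average: by that measure (under 40% early, over 60% late) it is early; where it lies on the way, in per cent of the stretch, is another measure. Along the path the bonds change in one stage.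

And on the other side of the saddle point, what do C9-C8 and N1-C4 look like? The point at 75% of the stretch of the path in which the bonds change has an electronic energy at B3LYP-D3(BJ)/def2-SVP in the gas phase of 5.9 kcal/mol below the complex of the two partners, with 1.75 Å for C9-C8 (bond order 0.83), 1.83 Å for N1-C4 (0.80). The path goes on beyond the point at 75% of that stretch: the energy there is still 31.8 kcal/mol above the minimum at the product end of the path. For the whole step you get a -37.7 kcal/mol reaction energy between the minima at the two ends of the path, in electronic energy at B3LYP-D3(BJ)/def2-SVP in the gas phase.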